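`C[Si](C)(C)[CH:4]=[N+:2]=[N-:6].N#CC[C:5]#[CH:3]>>C[Si](C)(C)[C@@H:4]1[N:2]=[N:6][CH:3]=[C:5]1CC#N`

`C[Si](C)(C)[CH:4]=[N+:2]=[N-:6].FC(F)[C:5]#[CH:3]>>C[Si](C)(C)[C@@H:4]1[N:2]=[N:6][CH:3]=[C:5]1C(F)F`

As drawn, from left to right, either reaction is a 1,3-dipolar cycloaddition of a diazo compound to an alkyne.

Both the cyanomethyl member and the difluoromethyl member start from the same diazo compound, trimethylsilyldiazomethane. Its carbon C4 carries a trimethylsilyl group and one hydrogen and is joined to the central nitrogen N2, which is joined in turn to the terminal nitrogen N6; as drawn, N2 bears a formal positive charge and N6 a formal negative charge. The partner in each reaction is a terminal alkyne: C3 carries a hydrogen, and C5 carries the substituent. Two bonds form, C4-C5 and N6-C3, and these close a five-membered ring of C4, N2, N6, C3 and C5. C4-N2 drops to a single bond and C5-C3 drops to a double bond; N2-N6 is drawn as a double bond on both sides of the arrow. The one group that is changed sits on C5, an atom that gains a bond: in the cyanomethyl member it is a methylene carbon bearing a cyano group, and in the difluoromethyl member a carbon bearing two fluorines and one hydrogen. The products are neutral rings with the trimethylsilyl group on saturated C4 and the changed group on C5.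

The kind of energy and the level stay the same throughout: electronic energy, at B3LYP-D3(BJ)/def2-SVP; the energies in both media rest on the geometries optimised in the gas phase; which barrier is the lower is said only for gaps over 1.0 kcal/mol; for either member a barrier is the height above the separated molecules. In the gas phase one finds a barrier of 10.9 kcal/mol for the cyanomethyl member and of 5.3 kcal/mol for the difluoromethyl member: the two lie 5.6 kcal/mol apart, and the difluoromethyl member has the lower barrier. In a conductor-like polarizable continuum model of toluene the barrier is 12.2 kcal/mol for the cyanomethyl member and 6.5 kcal/mol for the difluoromethyl member, a gap of 5.7 kcal/mol with the difluoromethyl member as the lower. The cyanomethyl member's barrier moves by +1.3 kcal/mol from the gas phase to the conductor-like model of toluene, the difluoromethyl member's by +1.2 kcal/mol; taken as the difluoromethyl member's barrier less the cyanomethyl member's, the gap is -5.6 kcal/mol in the gas phase and -5.7 kcal/mol in the conductor-like model of toluene, a move of 0.1 kcal/mol. Across 326 counted pairs of 312 reactions in this class, 0.9 kcal/mol is the median size of a barrier's move and 0.3 kcal/mol that of a gap's; eight of ten gaps move by 0.7 kcal/mol or less; among the 225 pairs with a called gap in the gas phase the order is the same in the conductor-like model of toluene for 211, the other way round for none and too close to call for 14; the count takes in this pair too. For a further pair of this class, the gap in the gas phase stands for the gap in the conductor-like model of toluene, give or take 0.7 kcal/mol in eight cases of ten; the barriers themselves move at least twice as far: 0.9 kcal/mol in the median against 0.3 kcal/mol; these numbers leave aside how near the continuum model comes to the truth. For this pair the gap's move is 0.1 kcal/mol: within the 0.7 kcal/mol that covers eight cases of ten; the order of the two holds, with the difluoromethyl member the lower in the gas phase as in the conductor-like model of toluene.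

How often such an estimate holds was counted on some computed cases of the class; for further cases it may hold less often.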